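Let us start with what is drawn on the board. The reactant `C[CH:5]1[NH:6][C:1](O)(O)[CH2:8]1` is a four-membered ring of three carbons and one nitrogen. C1 carries two hydroxyl groups and is bonded to N6 and to C8. C8 is a plain methylene. C5 carries a methyl group and sits between C8 and N6, and N6 keeps its one hydrogen. The products are `O[C:1](O)=[NH:6]` and `C[CH:5]=[CH2:8]`.

Which bonds must go? C1-C8 breaks, and so does C5-N6, the ring bond opposite to it. C1-N6 rises to a double bond, and C5-C8 rises to a double bond in the alkene. No bond forms, and the reacting atoms are the four ring atoms themselves.

Now to what one would expect from the structures alone. The forecaster reasoned that the cost comes from stretching two sigma bonds while the pi bonds develop. It expected a costly fragmentation, and it thought the hydroxyl groups would ease it somewhat. On timing, the forecaster argued that the lone pairs on nitrogen and oxygen would push electron density toward C1 as its bond to C8 lengthens. The forecaster thought that whatever character builds on C8 would be relieved by loosening the bond from C5 to N6. It therefore expected C1-C8 to change before C5-N6, within one continuous motion. The forecaster pictured no intermediate on the way, so the path should run in one stage. With both bonds stretched and the pi bonds partly made at the saddle point, it guessed a central transition state.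

Before we walk the path we fix our conventions: barriers are counted from the minimum at the reactant end of the path; unless something else is named they are given in electronic energy, in the gas phase, at B3LYP-D3(BJ)/def2-SVP. And for the bonding: by bond order is meant the Wiberg bond order in the IAO basis, by charge the IAO charge.

We begin on the reactant side of the climb and keep our eyes on the two ring bonds that are to break. 29% into the stretch of the path in which the bonds change, the electronic energy at B3LYP-D3(BJ)/def2-SVP in the gas phase stands at 35.6 kcal/mol above the minimum at the reactant end of the path; C1-C8 is 1.85 Å long (bond order 0.79), C5-N6 is 1.77 Å long (0.84).

Where is the top? The transition state lies at 68% of the stretch of the path in which the bonds change. On the position of that saddle point, the blind forecast that the transition state would be central does not hold: judged by how far the bond changes have come, the transition state is late.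

What does the top cost? The path's summit corresponds to a 63.2 kcal/mol barrier in electronic energy above the minimum at the reactant end of the path at B3LYP-D3(BJ)/def2-SVP in the gas phase. A single-point energy on the same geometry yields a 66.8 kcal/mol barrier in electronic energy above the minimum at the reactant end of the path at ωB97M-V/def2-TZVP//B3LYP-D3(BJ)/def2-SVP in the gas phase. Regarding the height, the blind forecast of 50.0 kcal/mol for the barrier in electronic energy above the minimum at the reactant end of the path at B3LYP-D3(BJ)/def2-SVP in the gas phase came out 13.2 kcal/mol too low.

Next we ask how the two breaking bonds share the motion. C1-C8 is half changed at 60% of the stretch of the path in which the bonds change, and C5-N6 is half changed at 63% of that stretch. As for the sequence, the blind forecast that C1-C8 would change before C5-N6 along the path stays open: the calculation does not settle it. The forecast that the path would run in one stage holds: along the path the bonds change in one stage.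

Finally we go past the summit to the product side and look at the same two distances once again, where the imine fragment and the alkene are parting. 94% into the stretch of the path in which the bonds change, the electronic energy at B3LYP-D3(BJ)/def2-SVP in the gas phase stands at 45.8 kcal/mol above the minimum at the reactant end of the path; C1-C8 is 2.31 Å long (bond order 0.03), C5-N6 is 2.14 Å long (0.09).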